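The bonds to be made and broken in this step can be read from the labelled reaction `CC[C:3]1=[C:2](OC)[CH2:1][C:6](=O)[O:9][CH2:7]1>>CC[C:3]([C:2](OC)=[CH2:1])=[CH2:7].O=[C:6]=[O:9]`. Two bonds have to break, C1-C6 and C7-O9, and no bond forms between atoms that are unbonded as drawn. Both breaking bonds lie in the six-membered ring of the reactant `CC[C:3]1=[C:2](OC)[CH2:1][C:6](=O)[O:9][CH2:7]1`, a lactone whose ring runs through C1, C2, C3, C7, O9 and C6 and back to C1. C1 is a methylene carbon between C2 and the carbonyl carbon C6. C7 is a methylene carbon between C3 and the ring oxygen O9. The ring double bond is C2-C3, with the methoxy group on C2 and the ethyl group on C3. C1-C6 and C7-O9 flank O9-C6, so the ring comes apart into two fragments. One fragment holds C6 and O9 with the carbonyl oxygen already on C6, and it leaves as carbon dioxide, `O=[C:6]=[O:9]`. In this fragment O9-C6 rises to a double bond. The other fragment is a chain of four carbons, C1, C2, C3 and C7, whose two ends are the carbons that have lost their bonds to the ring. At these ends C1-C2 rises to a double bond and C3-C7 rises to a double bond, while C2-C3 drops to a single bond. The chain is therefore the diene `[CH2:7]=[C:3](CC)[C:2](=[CH2:1])OC`, with methylene ends at C1 and C7. The methoxy and ethyl groups stay on C2 and C3 as drawn. Each of the six ring bonds changes in this step. How high is the saddle point that separates the lactone from the diene and carbon dioxide? No structure was relaxed in a solvent: each number there rests on single points at the gas-phase geometries and is set against the gas phase; energies are electronic, at B3LYP-D3(BJ)/def2-SVP, the barrier counted from the minimum at the reactant end of the path; 0.5 kcal/mol or less counts as about the same. Between the lactone and the two products the calculation finds a barrier of 28.7 kcal/mol in the gas phase. In the conductor-like model acetonitrile lowers the barrier by 4.6 kcal/mol and toluene lowers it by 2.4 kcal/mol. In SMD acetonitrile lowers the barrier by 3.4 kcal/mol and toluene lowers it by 1.3 kcal/mol. Between the conductor-like model and SMD the barrier differs most for acetonitrile: by 1.2 kcal/mol, SMD's being the higher. By charge is meant the IAO charge. The labelled atoms are C1, C2, C3, C6, C7 and O9, the ring atoms of the lactone as drawn; at them C1-C6 and C7-O9 break, C1-C2, C3-C7 and O9-C6 gain double-bond character, and C2-C3 drops to a single bond. At the transition state the labelled atoms bear 0.34 e more charge, signs aside, than at the reactant end of the path. Of every 100 steps computed alike whose labelled atoms bear over 0.10 e more charge, signs aside, at the transition state, acetonitrile in the conductor-like model lowers the barrier in 64, leaves it about the same in 20 and raises it in 16: this step is one of the 64 with the lower barrier; in SMD acetonitrile lowers this step's barrier.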